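Both reactions start from the same nitrogen chain, `C/[N:7]=[N+:2](\C)[N-:6]C(=O)C(F)F`. N7 carries a methyl group and is doubly bonded to N2; N2 carries the second methyl group and the formal positive charge; N6 carries the formal negative charge and the difluoroacetyl group. Its partner is a terminal alkyne, `[CH:8]#[C:5]C` in the methyl member and `[CH:8]#[C:5]C(F)F` in the difluoromethyl member. In each alkyne, C8 bears a hydrogen and C5 bears the group that varies. Two bonds form, N7-C5 and N6-C8, and the products `C[C:5]1=[CH:8][N:6](C(=O)C(F)F)[N:2](C)[N:7]1C` and `C[N:7]1[C:5](C(F)F)=[CH:8][N:6](C(=O)C(F)F)[N:2]1C` each hold a ring of five atoms: N7, N2, N6, C8 and C5.

The one change sits on C5, an atom that gains a bond, and C8 stands next to it. N7 is the atom that meets C5, and N6 meets C8 at the other end of the chain. Three things are open. How high is the barrier in each member? Does the new bond at C5 look different at the transition state once two fluorines replace two hydrogens on the group? And what of the new bond at C8, one atom removed from the group?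

What follows is electronic energy at ωB97M-V/def2-TZVP on geometries from B3LYP-D3(BJ)/def2-SVP in the gas phase wherever nothing else is named, with each barrier counted from the separated molecules. On the question of height, from the methyl member to the difluoromethyl member the barrier in electronic energy above the separated molecules at ωB97M-V/def2-TZVP//B3LYP-D3(BJ)/def2-SVP in the gas phase goes down by 5.3 kcal/mol, from 13.9 kcal/mol to 8.6 kcal/mol.

The transition states come next, taken from the changed carbon to the one beside it. Bond orders are Wiberg bond orders in the IAO basis, at B3LYP-D3(BJ)/def2-SVP. At C5, the atom with the group, the questions are the length of the new bond and how the forming bonds share the change. The two members are about the same in the N7-C5 distance, the mean share of their change in bond order that the two forming bonds have made and the synchronicity, all at the transition state. That leaves N6-C8, at the carbon next to the group, where the optimised structures have N6-C8 measuring 2.12 Å at the transition state of the methyl member and N6-C8 measuring 2.09 Å at the transition state of the difluoromethyl member.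

How do the two new bonds compare within each structure? N7-C5 at the transition state of the methyl member, 2.17 Å, is longer than N6-C8, 2.12 Å. In the other structure, N7-C5 at the transition state of the difluoromethyl member, 2.20 Å, is longer than N6-C8, 2.09 Å. As for the progress of the two bonds in the methyl structure, at the transition state of the methyl member, N6-C8 and N7-C5 are about equally far along. As for the place of the saddle point on the path, the transition state is early in both members.

Where does the step end? At the end stands the ring, and the reaction energy in electronic energy between the separate, relaxed molecules of the two sides at ωB97M-V/def2-TZVP//B3LYP-D3(BJ)/def2-SVP in the gas phase for the difluoromethyl member, -65.7 kcal/mol, is lower than that for the methyl member, -59.0 kcal/mol.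

A last look goes to the energies of the method behind the geometries, where the barrier in electronic energy above the separated molecules at B3LYP-D3(BJ)/def2-SVP in the gas phase for the methyl member, 7.6 kcal/mol, is higher than that for the difluoromethyl member, 1.8 kcal/mol.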